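`[c:3]1(C(C)C)c([n:7][n:4](-[c:9]2[cH:8]cc(Cl)c[c:10]2[Cl:5])[c:11]1-[c:1]1[cH:6]cc(cc1)Cl)-c1oc(C(C)(C)C)nn1`

The dichlorophenyl ring on N4 is what moves. I draw the whole molecule first. `[c:3]1(C(C)C)c([n:7][n:4](-[c:9]2[cH:8]cc(Cl)c[c:10]2[Cl:5])[c:11]1-[c:1]1[cH:6]cc(cc1)Cl)-c1oc(C(C)(C)C)nn1` That ring hangs from the five-membered ring by N4-C9, and I watch that bond. The step is the passage of two linked aromatic rings through a common plane. I check its neighbours one by one. Of the four atoms beside the axis, N7 is bare, C11 bears an aryl ring, C8 bears a hydrogen and C10 bears a chlorine. Going through the plane brings C11 past C8 and N7 past C10. I note my source now. Structures and energies were computed with OrbMol v2, a neural network potential.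

Working from the drawing alone, the forecaster first placed the chlorine on C10 awkwardly against N7 and the hydrogen on C8 against the aryl ring on C11. That aryl ring, the forecaster reasoned, was pinned upright by the isopropyl group on C3 and could not move away, though it offered its flat face and not its edge. The forecaster therefore pictured the moving ring standing well twisted from the pyrazole, held short of perpendicular by leftover conjugation through N4 and a weak attraction between the stacked aryl faces. In the flat form, the forecaster judged, the chlorine met N7, which has a lone pair and no hydrogen, and this looked like a modest cost. The hydrogen on C8 had to push into C1 of the neighbouring ring, which the isopropyl group buttressed, and the forecaster counted this contact as the dearer item. Wide exterior angles of the five-membered ring, splaying of bond angles and regained conjugation were taken as small refunds. Adding these up, the forecaster settled on a moderate barrier.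

Now I open the calculation. The potential stands in for ωB97M-V/def2-TZVPD. I start with the geometry. The twist of one ring against the other reads 0° in the transition state, against about 70° before the turn and about 70° after the turn. For the twist at the start the guess stood at 68°, about 2° too narrow. At the transition state the torsion angle C11-N4-C9-C10 comes to 180°. Next I read the contacts. Where C11 passes C8, C1···H8 closes to 2.20 Å at the saddle point. Where N7 passes C10, the nearest approach is N7···Cl5 at 2.81 Å. The group joined through C11-C1 turns as well. I go on to the frame. The angle N4-C9-C10 is 121° before the turn, 124° at the saddle and 121° after the turn. N4-C9 stands at 1.43 Å at the saddle point, against 1.42 Å before the turn and 1.42 Å after the turn. Now I want the energies. Barriers count from the starting form, as gas-phase electronic energy, where nothing else is named. I read a barrier of 11.0 kcal/mol in electronic energy. The path started from one starting conformer. I also get 11.8 kcal/mol as the free energy of activation at 298 K (Grimme's treatment of low modes). The guess for the barrier in electronic energy, 9.0 kcal/mol, turned out 2.0 kcal/mol too low. My last entries close the account. The end lies at 0.0 kcal/mol in electronic energy against the start, which counts as level. The free energy of the step at 298 K comes to 0.1 kcal/mol. Only this passage was computed, not the one that brings C11 past C10.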